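In `N#Cc1ccc([C:9](/[CH:1]=[CH:3]\[CH:4]=[CH2:6])=[O:5])cc1>>N#Cc1ccc([C:9]2=[CH:1][CH:3]=[CH:4][CH2:6][O:5]2)cc1`, the carbonyl carbon C9 carries a benzene ring with a cyano group para to C9, and on its other side the chain of C1, C3, C4 and C6. The step drawn here, read from left to right, is a 6 pi electrocyclic ring closure.

What stands at the two ends that meet? One end is O5, the ketone oxygen, doubly bonded to C9 in `[CH2:6]=[CH:4]/[CH:3]=[CH:1]\[C:9](=[O:5])c1ccc(C#N)cc1`. The other is C6, a methylene end with two hydrogens. Between them, C1, C3 and C4 each carry one hydrogen, and C9 and C4 stand cis across the C3-C1 double bond.

Which bonds change? C6-O5 forms as the new bond. C9-O5 drops to a single bond, C1-C9 rises to a double bond, C3-C1 drops to a single bond, C4-C3 rises to a double bond, and C6-C4 drops to a single bond.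

What does the product hold? The product `N#Cc1ccc([C:9]2=[CH:1][CH:3]=[CH:4][CH2:6][O:5]2)cc1` has a six-membered ring of five carbons and one oxygen. O5 is its ether oxygen, between C6 and C9.

The structures are the gas-phase ones throughout, and a solvent model is laid on them in single-point calculations; every barrier here is an electronic energy at B3LYP-D3(BJ)/def2-SVP; as its zero a barrier has the reactant at its lowest located minimum. This step's barrier stands at 21.8 kcal/mol in a conductor-like polarizable continuum model of acetonitrile and at 21.2 kcal/mol in the SMD (solvation model based on density) continuum model of acetonitrile: a change of -0.6 kcal/mol. Among the steps counted for the class, 134 in all, the same change of model shifts the barrier by -0.7 kcal/mol in the median, and by -0.9 kcal/mol to -0.5 kcal/mol in eight of ten; this step belongs to those counted and lies within that span. For a further step that belongs to this class, to get the barrier in the SMD model of acetonitrile, take 0.7 kcal/mol off the one in the conductor-like model of acetonitrile; the margin on that is 0.2 kcal/mol, the span's greatest distance from the median; the margin is as wide as the shift scatters in the class and says nothing of a model's accuracy. For the step at hand, 21.8 kcal/mol less 0.7 kcal/mol gives 21.1 kcal/mol, while the SMD model of acetonitrile gives 21.2 kcal/mol, so that 0.1 kcal/mol lies between the two, inside the margin; without the 0.7 kcal/mol of the rule the gap is 0.6 kcal/mol.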